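A: Start with `C=[C:2]([O:1]C)/[CH:8]=[N:5]/N`. O1 is the oxygen of a methoxy group and sits on C2. C2 also carries a terminal methylene group through a double bond. C8 is the neighbour of C2, has one hydrogen, and is doubly bonded to N5. N5 bears an amino group.

B: And the other side?

A: The product is `C=[C:2]=[CH:8][N:5](N)[O:1]C`. The methoxy group now stands on N5, next to the amino group. C2 is the middle carbon of an allene.

B: Then name the bonds.

A: O1-N5 forms. C2-O1 breaks. C8-N5 drops to a single bond, and C2-C8 rises to a double bond. The reacting atoms O1, C2, C8 and N5 make a ring of four atoms at the transition state.

B: What would one say from the drawings alone?

A: The forecaster reasoned that this shift of the methoxy group lacks a good orbital pathway. It reasoned that O1 should feel repulsion from the lone pairs on N5 and on the amino nitrogen. The new bond was thought to be weaker than the one given up, and the allene was expected to cost the conjugation. From these points the forecaster concluded that the barrier would be high.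

B: And the place of the transition state?

A: The forecaster argued that the step should run strongly uphill, so it expected a late transition state.

B: The sequence of the two bonds to oxygen?

A: The forecaster thought that C2-O1 would have to stretch before O1 could reach N5. It expected C2-O1 to change before O1-N5.

B: Any intermediate?

A: The forecaster reasoned that nothing would support a free methoxide or a charge-separated species without a solvent. It expected one coupled stage.

B: Conventions, then the path.

A: Two of them: unless something else is named, an energy here is an electronic energy at B3LYP-D3(BJ)/def2-SVP in the gas phase, and a barrier is counted from the minimum at the reactant end of the path, and by bond order is meant the Wiberg bond order in the IAO basis.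

B: Where do O1 and its two partners stand near the start of the stretch?

A: In the calculation, at 3% of the stretch of the path in which the bonds change the electronic energy at B3LYP-D3(BJ)/def2-SVP in the gas phase is 38.8 kcal/mol above the minimum at the reactant end of the path, with O1-N5 at 2.25 Å (bond order 0.03), C2-O1 at 1.51 Å (0.94).

B: Now the top. How high is it?

A: The path's own summit gives a barrier in electronic energy above the minimum at the reactant end of the path at B3LYP-D3(BJ)/def2-SVP in the gas phase that comes to 84.6 kcal/mol. A single point on the same geometry yields a barrier in electronic energy above the minimum at the reactant end of the path at ωB97M-V/def2-TZVP//B3LYP-D3(BJ)/def2-SVP in the gas phase that comes to 90.0 kcal/mol.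

B: Against the estimate?

A: On the height, the blind forecast of 48.0 kcal/mol for the barrier in electronic energy above the minimum at the reactant end of the path at B3LYP-D3(BJ)/def2-SVP in the gas phase came out 36.6 kcal/mol too low.

B: Where on the stretch does that summit lie?

A: The transition state comes at 47% of the stretch of the path in which the bonds change. As to its position: the blind forecast that the transition state would be late does not hold: judged by how far the bond changes have come, the transition state is central.

B: Look at the same two distances on the product side of the summit.

A: There at 73% of the stretch of the path in which the bonds change the electronic energy at B3LYP-D3(BJ)/def2-SVP in the gas phase is 74.7 kcal/mol above the minimum at the reactant end of the path, with O1-N5 at 1.83 Å (bond order 0.63), C2-O1 at 2.37 Å (0.09).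

B: Does the profile show any break on the way?

A: The blind forecast that the path would run in one stage holds: the path has a single stage.

B: And which bond to O1 goes first?

A: For the two bonds to O1, the forecast that C2-O1 would change before O1-N5 along the path has the numbers leaning in its favour: the bond orders on the product side of the summit put C2-O1 ahead, though it does not lead by enough on every measure for a firm call.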